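Study note, groups first, straight off the drawing: `CS/[CH:7]=[CH:4]/[CH:1]=[CH2:5].COC(=O)[CH:9]=[CH2:6]>>COC(=O)[C@H:9]1[CH2:5][CH:1]=[CH:4][C@@H:7](SC)[CH2:6]1`.

The step drawn here, read from left to right, is a Diels-Alder reaction.

Left side, two molecules. One is a chain of four carbons, C7, C4, C1 and C5, with double bonds at C7-C4 and C5-C1 and a single bond at C1-C4. The end carbon C7 carries a methylthio group, attached through sulfur, and the opposite end C5 is an unsubstituted methylene. The methylthio group and C1 are drawn trans across C7-C4. The other molecule is methyl acrylate, with its double bond at C9-C6: C9 carries the methyl ester group and C6 is an unsubstituted methylene. Each partner therefore brings one substituted reacting carbon and one methylene end.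

Right side, one molecule: a six-membered carbon ring with one carbon-carbon double bond. Two bonds are new. C5-C9 forms between the methylene end of the chain and the ester-bearing carbon, and C7-C6 forms between the sulfur-bearing carbon and the methylene end of the acrylate. No bond is severed outright. C5-C1, C4-C7 and C9-C6 each drop to a single bond, and C1-C4 rises to a double bond. In the ring, one carbon, C6, separates the two substituted carbons C7 and C9, and both are stereocentres with a defined configuration as drawn.

Both reaction energies are differences between the separate, relaxed molecules of the two sides, product side less reactant side; in this class two molecules become one; a single level serves throughout, B3LYP-D3(BJ)/def2-SVP in the gas phase, for geometries and harmonic frequencies too. In electronic energy the reaction energy is -44.0 kcal/mol, with zero-point energy -38.6 kcal/mol: this step's correction comes to +5.4 kcal/mol. The correction is a change in zero-point energy, the energy that every vibration keeps even at absolute zero: one molecule made from two has more vibrations than the two had together. Taking every class together, over 22,029 computed steps in which two molecules become one, none larger than 28 non-hydrogen atoms, around a median of +4.5 kcal/mol, four in five of the corrections lie from +3.4 kcal/mol to +5.6 kcal/mol; for a similar step of a class not counted here: add 4.5 kcal/mol to its electronic reaction energy; margin 1.1 kcal/mol. That margin comes from the classes counted, most of them cycloadditions, and holds less often outside them. For the 4,083 steps counted in this class alone the correction has a median of +5.1 kcal/mol and spans +3.6 kcal/mol to +5.6 kcal/mol in four cases of five; this step lies inside that range. For a further step of the class: add 5.1 kcal/mol to its electronic reaction energy to obtain the one with zero-point energy; margin 1.5 kcal/mol (how far that range reaches from its median); the margins told here describe the correction's spread, not the reaction energy's accuracy. For this step the count of molecules alone leads to -39.5 kcal/mol, the calculation to -38.6 kcal/mol: a gap of 0.9 kcal/mol, inside the count's margin of 1.1 kcal/mol. With the class known, -44.0 kcal/mol plus 5.1 kcal/mol comes to -38.9 kcal/mol, which leaves 0.3 kcal/mol to the computed -38.6 kcal/mol, inside the class's margin of 1.5 kcal/mol; here the class's rule comes nearer.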